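`C[C:5](C)([S@@+:2](c1cccc(Cl)c1)[CH2-:6])[CH3:7]`

All right, let us take this one slowly, from the drawing. We have a sulfur, S2, with a formal positive charge and three groups on it. One is an aromatic ring with a chlorine meta to the sulfur. One is a methylene carbon, C6, with a formal negative charge. The third is a tert-butyl group, joined through its quaternary carbon C5. C5 carries two methyl groups and a third methyl carbon, C7, and one of the hydrogens on C7 is the one named H7. Walk from C6 through S2, C5 and C7 to H7 and we have counted five atoms.

The reaction in front of us is `C[C:5](C)([S@@+:2](c1cccc(Cl)c1)[CH2-:6])[CH3:7]>>Clc1cccc([S:2][CH3:6])c1.C[C:5](C)=[CH2:7]`. As drawn, from left to right, this step is an alpha',beta elimination of a free sulfonium ylide over five centres, the ylide carbon taking the beta hydrogen, giving an alkene and a sulfide.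

Let us read the drawing for what must change. On the right-hand side the former H7 stands on C6, so H7-C6 forms and H7-C7 breaks. The sulfur has parted from the tert-butyl carbon, so C5-S2 breaks too. S2 keeps the ring and C6, and it carries no formal charge any more. C5 and C7 are now the two alkene carbons of the second product, and C7-C5 rises to a double bond.

Two conventions come in here, ahead of any number. Unless something else is named, an energy here is an electronic energy at B3LYP-D3(BJ)/def2-SVP in the gas phase and a barrier is counted from the minimum at the reactant end of the path. By bond order is meant the Wiberg bond order in the IAO basis. On the shape of the profile, the path has a single stage.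

Now we walk along the path. Where does the transition state lie? 59% of the stretch of the path in which the bonds change lies before the transition state. The atoms to watch there are H7, C6, C7, C5 and S2. At 59% of the stretch of the path in which the bonds change, the electronic energy at B3LYP-D3(BJ)/def2-SVP in the gas phase is 9.5 kcal/mol above the minimum at the reactant end of the path, with H7-C6 at 1.83 Å (bond order 0.21), H7-C7 at 1.18 Å (0.75), C5-S2 at 2.39 Å (0.38). How far have the three forming and breaking bonds come by then? The three forming and breaking bonds have made 31% of their change in bond order at the transition state, on average: by that measure (under 40% early, over 60% late) it is early; where it lies on the way, in per cent of the stretch, is another measure.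

How high is the barrier of the step? We have a 9.5 kcal/mol barrier above the minimum at the reactant end of the path, in electronic energy at B3LYP-D3(BJ)/def2-SVP in the gas phase. Beside it we set a 19.1 kcal/mol barrier above the minimum at the reactant end of the path, in electronic energy at ωB97M-V/def2-TZVP//B3LYP-D3(BJ)/def2-SVP in the gas phase.

Do H7-C7 and H7-C6 change together or one after the other? Along the path H7-C7 and H7-C6 change together. H7-C7 reaches half of its change at 70% of the stretch of the path in which the bonds change, and H7-C6 reaches half of its change at 71% of that stretch. And where does C5-S2 stand at the transition state? C5-S2 is further along than H7-C6 at the transition state, and at the transition state, H7-C7 is less advanced than C5-S2.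

Now to the last point we follow, with the same atoms in view. At 99% of the stretch of the path in which the bonds change, the electronic energy at B3LYP-D3(BJ)/def2-SVP in the gas phase is 26.1 kcal/mol below the minimum at the reactant end of the path, with H7-C6 at 1.10 Å (bond order 0.91), H7-C7 at 2.07 Å (0.04), C5-S2 at 2.67 Å (0.06). At 99% of that stretch the path is not yet at its end: the energy there lies 15.8 kcal/mol above the minimum at the product end of the path. The calculation gives a -41.9 kcal/mol reaction energy between the minima at the two ends of the path, in electronic energy at B3LYP-D3(BJ)/def2-SVP in the gas phase.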